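In the reaction `s1cc(-c2ccc(OC)cc2)nc1-n1c(c(c([nH]1)C)-[c:7]1onc([cH:1]1)C)=O.[CH3:9]>>O(C)c1ccc(-c2nc(sc2)-n2c(c([C:7]3ON=C(C)[C@H:1]3[CH3:9])c([nH]2)C)=O)cc1`, the reacting carbon C1 carries one hydrogen and has two ring neighbours: C7, and a carbon that bears a methyl group and is bonded to the ring nitrogen. C7 carries the ring oxygen and, outside the ring, a carbon of a second five-membered ring with two nitrogens and a carbonyl group. The methyl radical brings the carbon labelled C9. As drawn, the step is an attack of a small carbon radical on a ring carbon of a five-membered aromatic ring. One bond forms, C1-C9. C7-C1 drops to a single bond, and in the product as drawn the unpaired electron sits on C7.

The forecaster reasoned that the ring would give up only weak aromatic stabilisation. It expected the radical at C7 to be well stabilised by the second ring and by the adjacent oxygen. The forecaster argued that both effects should lower the barrier relative to addition to a simple arene. The forecaster judged that polar effects should be small. The forecaster reasoned that a barrier should remain because pyramidalising the methyl radical and rehybridising the ring carbon would cost energy. The forecaster expected an early transition state with a long forming bond.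

In the reactant ring, the calculation yields C7-C1 at 1.35 Å at the path's start. The saddle point shows C7-C1 measuring 1.38 Å at the saddle and a C1-C9 distance of 2.21 Å in the transition structure. For the forming bond, the forecast of 2.31 Å for C1-C9 turned out 0.10 Å too long. The product side shows C7-C1 measuring 1.49 Å in the path's last minimum and a C1-C9 distance of 1.54 Å at the product end.

Turning to energies, the zero is the separate molecules, in gas-phase electronic energy. OrbMol v2 (a neural network potential) gave the structures and energies. The addition of the methyl radical to C1 faces an 8.3 kcal/mol barrier. The blind forecast of 6.5 kcal/mol for the barrier turned out 1.8 kcal/mol too low. The overall balance of the step is a reaction energy of -21.7 kcal/mol between the separated, relaxed molecules of both sides. The path began from one starting conformer. The potential aims to copy ωB97M-V with def2-TZVPD. One shift fitted to DFT on steps of this kind raised the energy of the separated reactants by four tenths of a kcal/mol.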